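`N#C[C:4]1=[C:10](C#N)[C@:2]2(C(F)(F)F)[CH:1]=[CH:11][C@H:8]1[CH2:3][CH2:5]2`

The bonds to break are C2-C5 and C8-C3, and the bond to make double is C3-C5, in this reaction: `N#C[C:4]1=[C:10](C#N)[C@:2]2(C(F)(F)F)[CH:1]=[CH:11][C@H:8]1[CH2:3][CH2:5]2>>N#C[c:4]1[c:10](C#N)[c:2](C(F)(F)F)[cH:1][cH:11][cH:8]1.[CH2:3]=[CH2:5]`. The step drawn here, read from left to right, is a retro-Diels-Alder loss of an alkene from a bicyclooctadiene to an arene. One reactant gives two products. The reactant is a bicyclic compound with C2 and C8 as its bridgehead carbons. Three bridges join them: C10 and C4, held by a double bond; C1 and C11, held by a second double bond; and the saturated pair C5 and C3. C2 carries a trifluoromethyl group, and C8 carries one hydrogen. C10 and C4 each carry a cyano group, C1 and C11 each carry one hydrogen, and C3 and C5 are methylene carbons. Once C2-C5 and C8-C3 are broken, the bridge of C3 and C5 is set free as ethene, `C=C`. The other six carbons, C2, C10, C4, C8, C11 and C1, make up the six-membered ring of the second product, `N#C[c:4]1[cH:8][cH:11][cH:1][c:2](C(F)(F)F)[c:10]1C#N`. In that benzene ring the two cyano groups stand on the neighbouring carbons C4 and C10, and the trifluoromethyl group stands on C2, next to C10. C2-C10, C2-C1, C4-C8 and C8-C11, drawn as single bonds in the reactant, become ring bonds of the arene, and so do C10-C4 and C11-C1, drawn there as double bonds. One level serves throughout, B3LYP-D3(BJ)/def2-SVP, and the energies are electronic; the zero of every barrier is the reactant at its lowest located minimum; no structure was relaxed in a solvent model: each such model acts on the gas-phase geometries as they are. For this step a barrier of 31.2 kcal/mol in the gas phase stands beside one of 30.8 kcal/mol in a conductor-like polarizable continuum model of toluene: the change of medium shifts the barrier by -0.4 kcal/mol. Across the 158 steps counted in this class, the median of the shifts is -0.4 kcal/mol, and -0.6 kcal/mol to -0.1 kcal/mol is the span of eight in ten; this step is one of the counted; it lies within that span. For a further step that belongs to this class, to get the barrier in the conductor-like model of toluene, take 0.4 kcal/mol off the one in the gas phase; the margin that goes with the estimate is 0.3 kcal/mol, the span's greatest distance from the median; the margin takes up the spread of the shift: how near a continuum model comes to a real solvent is another matter; with 0.3 kcal/mol of margin on 0.4 kcal/mol, eight cases of ten share the sign of the shift, while its size runs from -0.6 kcal/mol to -0.1 kcal/mol. For the step at hand, 31.2 kcal/mol less 0.4 kcal/mol gives 30.8 kcal/mol, the very value computed in the conductor-like model of toluene, to the tenth; without the 0.4 kcal/mol of the rule the gap is 0.4 kcal/mol.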